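Read the drawn reaction for the groups on and next to its reacting atoms: `O=c1o[c:5](C(F)(F)F)[cH:6][cH:2][cH:7]1.CC(=O)[C:9]#[CH:1]>>CC(=O)[C:9]1=[CH:1][C@H:7]2C(=O)O[C@:5]1(C(F)(F)F)[CH:6]=[CH:2]2`. As drawn, from left to right, this step is a Diels-Alder reaction of a 2-pyrone with an alkyne.

The pyrone is a six-membered ring of five carbons and one oxygen, with a lactone carbonyl as one of its ring carbons. C5 is bonded to the ring oxygen and carries the trifluoromethyl group. C7, at the other end of the chain C5, C6, C2, C7, carries a hydrogen and is bonded to the lactone carbonyl carbon. C6 and C2 each carry a hydrogen. The alkyne has two different ends: C1 is the terminal carbon with its one hydrogen, and C9 carries an acetyl group.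

Two bonds form, C7-C1 and C5-C9. The pairing as drawn puts C9, the carbon with the acetyl group, on C5, the carbon with the trifluoromethyl group, and puts C1 on C7, the ring carbon beside the lactone carbonyl. Within the pyrone, C7-C2 drops to a single bond, C6-C5 drops to a single bond, and C2-C6 rises to a double bond. The triple bond C1-C9 becomes a double bond.

The product is bicyclic: a new six-membered all-carbon ring, bridged across C5 and C7 by the lactone link through the ring oxygen and the carbonyl carbon. C5 now bears that oxygen, the trifluoromethyl group, C6 and C9, and C7 bears its hydrogen, the carbonyl carbon, C2 and C1. The acetyl group stands on the new ring double bond at C9. Both C5 and C7 are drawn as stereocentres.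

Geometries from B3LYP-D3(BJ)/def2-SVP; on them electronic energies in the gas phase, barriers from the separated molecules. This step's barrier reads 20.3 kcal/mol at M06-2X/def2-TZVP and 20.0 kcal/mol at ωB97M-V/def2-TZVP, a move by -0.3 kcal/mol. Eight of ten of the 163 steps of its class computed alike show a move between -1.0 kcal/mol and -0.1 kcal/mol, with a median of -0.5 kcal/mol: this step lies inside that span. The class's median move, -0.5 kcal/mol, is small: what counts on a next step of this class computed alike is the allowance: the barrier at M06-2X/def2-TZVP with the median added came within 0.5 kcal/mol of the barrier at ωB97M-V/def2-TZVP in eight of ten or more of these steps. On this step itself 20.3 kcal/mol with the median added gives 19.8 kcal/mol, 0.2 kcal/mol from the 20.0 kcal/mol at ωB97M-V/def2-TZVP: within that allowance; with nothing added the two barriers lie 0.3 kcal/mol apart; this step is itself among the 163 steps counted.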